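The bonds to be made and broken carry their labels in `C[C:7]#[N+:8][CH2-:2].CC(C)/[CH:9]=[CH:3]/[N+](=O)[O-]>>CC(C)[C@H:9]1[CH2:2][N:8]=[C:7](C)[C@@H:3]1[N+](=O)[O-]`: C7-C3 and C2-C9 form, and no bond breaks. As drawn, from left to right, this step is a 1,3-dipolar cycloaddition of a nitrile ylide to an alkene. The ylide is `C[C:7]#[N+:8][CH2-:2]`. Its chain runs from C2 through N8 to C7: C2 is a methylene carbon with a formal negative charge, N8 bears a formal positive charge and is joined to C7 by a triple bond, and C7 carries a methyl group. The two formal charges stand on neighbouring atoms, and the molecule as a whole is neutral. The alkene is `CC(C)/[CH:9]=[CH:3]/[N+](=O)[O-]`. Its double bond joins C9 and C3, each of which carries one hydrogen. C9 carries an isopropyl group and C3 a nitro group, attached through its nitrogen, and these two groups are drawn trans across the double bond. Neither partner holds a ring as drawn. The two ends of the ylide, C2 and C7, meet the two carbons of the alkene: C2 pairs with C9, the carbon with the isopropyl group, and C7 pairs with C3, the carbon with the nitro group. C3-C9 drops to a single bond. The carbon-nitrogen triple bond of the ylide appears as a double bond in the product, and the formal charges on C2 and N8 are gone. New in the product `CC(C)[C@H:9]1[CH2:2][N:8]=[C:7](C)[C@@H:3]1[N+](=O)[O-]` is a five-membered ring built of C7, N8, C2, C9 and C3, with that carbon-nitrogen double bond inside it; C3 and C9 are now drawn as stereocentres, each with its hydrogen and its substituent. Geometries from B3LYP-D3(BJ)/def2-SVP; on them electronic energies in the gas phase, barriers from the complex of the two partners. Counted from the separated molecules this step's barrier at B3LYP-D3(BJ)/def2-SVP is negative, -5.2 kcal/mol: the two first bind to a complex 8.4 kcal/mol below them, and the saddle point still lies below where they started; so the barriers here count from that complex. One caution: in a basis of this size each partner borrows the other's basis functions once the two are close, which lowers the complex and the transition state by a few kcal/mol against the separated molecules (basis-set superposition). From B3LYP-D3(BJ)/def2-SVP to B3LYP-D3(BJ)/def2-TZVP this step's barrier goes from 3.2 kcal/mol to 3.4 kcal/mol: by +0.2 kcal/mol. Among the 193 steps of its class computed alike the median move is +0.3 kcal/mol; between -0.3 kcal/mol and +0.7 kcal/mol lie eight of ten: this step lies inside that span. Between B3LYP-D3(BJ)/def2-SVP and B3LYP-D3(BJ)/def2-TZVP the class's median move is small, +0.3 kcal/mol: on a next step of this class computed alike it is the allowance that counts: 0.6 kcal/mol around the barrier at B3LYP-D3(BJ)/def2-SVP with the median added, as in eight of ten or more of these steps. This step's own sum, 3.5 kcal/mol, misses its barrier at B3LYP-D3(BJ)/def2-TZVP by 0.1 kcal/mol: within the allowance; without the median added the miss is 0.2 kcal/mol; this step is one of the 193 steps counted.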